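What did the forecaster have to go on? Only the drawn structures, the four bonds that change, and the question asked. No energy, no distance and no bond order of the calculation lay before it.

What do the structures show? The reactants are `N[C:3](=O)[O:1]O` and `C=[CH:8]C`. In the first, the carbonyl carbon C3 bears an amino group, the carbonyl oxygen and O1, and O1 is bonded to a second oxygen that carries a hydrogen. In the second, C8 is the inner carbon of the double bond and bears a methyl group and H8. The products are `C=[C:8](C)[O:1]O` and `N[CH:3]=O`.

Which bonds must change? C8-H8 breaks and C3-O1 breaks. H8-C3 forms and C8-O1 forms. The two carbons exchange their partners, and the reacting atoms H8, C3, O1 and C8 form a ring of four atoms at the transition state.

How high did the forecaster think the barrier would be? The forecaster reasoned that nothing outside the two molecules helps the exchange. It expected a closed-shell ring of this size to be electronically unfavourable, so the barrier should be very high. The forecaster judged the bond from C8 to H8 to be a strong one on a doubly bonded carbon. It thought, mistakenly, that the bond from C3 to O1 would be strengthened by donation from the amino group into the carbonyl group; that donation strengthens the bond from C3 to nitrogen instead. The forecaster pictured two things that might soften the cost. One was that the double bond at C8 could begin to interact with O1 or with C3. The other was that C3 could accept H8 with hydride-like character, while O1 would go over to a C8 that the methyl group should stabilise as it turns cationic.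

Where did it place the transition state? The forecaster assumed that the energies of the two sides would differ only slightly. It concluded that the transition state should be central.

And the two forming bonds? The forecaster expected the migrating hydrogen to stand at a typical bridging distance from each of the two carbons. It reasoned that the forming bond between the heavy atoms would be more stretched than that, with O1 expected to bridge towards C8.

Bond orders (Wiberg, IAO basis) and IAO charges are ours, at B3LYP-D3(BJ)/def2-SVP on the geometries of the RGD1 data set. The saddle point and the energies are that set's own: electronic energies at B3LYP-D3/TZVP in the gas phase, each side as the set optimised it, each molecule on its own. The set assigned the saddle point to this reaction with a trained classifier, and it reports no path followed from it at a DFT level.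

What does the saddle point look like at the hydrogen? The optimised structure has H8-C3 at 1.48 Å at the transition state. On this distance, the forecast of 1.40 Å for H8-C3 came out 0.08 Å too short, which counts as a hit. The bond that H8 gives up appears as C8-H8 at 1.24 Å.

What about the oxygen? In the same picture the calculation places C8-O1 at 1.92 Å. The forecast of 1.95 Å for C8-O1 came out 0.03 Å too long, which counts as a hit. Its old bond to the carbonyl carbon is found as C3-O1 at 2.12 Å.

How much bonding do these distances carry? Among the forming bonds, the bond order of C8-O1 at the transition state, 0.40, is larger than that of H8-C3, 0.32. Among the breaking bonds, the bond order of C8-H8 at the transition state, 0.58, is larger than that of C3-O1, 0.28.

How far has each bond come? Counted as shares, H8-C3 stands at 36% of its change in bond order at the transition state, and C8-O1 stands at 39% of its change in bond order. For the two breaking bonds, C8-H8 stands at 39% of its change in bond order, and C3-O1 stands at 73% of its change in bond order. At the transition state, H8-C3, C8-O1 and C8-H8 are about equally far along. Beside them, at the transition state, C3-O1 is further along than C8-H8. The spread among the four is expressed by a synchronicity of 0.81 at the transition state.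

Where does that put the saddle point between the two sides? On average the four forming and breaking bonds stand at 46% of their change in bond order at the transition state. As to its position, the blind forecast that the transition state would be central holds: the transition state is central.

How do the two sides compare in energy? The exchange comes with a reaction energy of 9.3 kcal/mol. At this level, the separate reactants and products lie further apart in energy than the forecaster assumed. For the back reaction there is a 74.7 kcal/mol reverse barrier above the separate products.

How high is the climb in the forward direction? The computed saddle point means a barrier of 84.0 kcal/mol above the separate reactants. Here the blind forecast of 88.0 kcal/mol for the barrier came out 4.0 kcal/mol too high.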